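`CC(=O)O/[CH:7]=[CH:1]/[CH:4]=[CH2:6].FC(F)[CH:2]=[O:3]`

The ring of atoms in which the bonds change holds six reacting atoms at the saddle point, C7, C1, C4, C6, O3 and C2, labelled in the reaction as drawn: `CC(=O)O/[CH:7]=[CH:1]/[CH:4]=[CH2:6].FC(F)[CH:2]=[O:3]>>CC(=O)O[C@@H:7]1[CH:1]=[CH:4][CH2:6][O:3][C@H:2]1C(F)F`.

The step drawn here, read from left to right, is a hetero-Diels-Alder reaction of a diene with a heterodienophile.

What do the structures require? The chain C7, C1, C4, C6 carries the acetoxy group on C7, and the aldehyde carbon C2 carries the difluoromethyl group. Two bonds form, C7-C2 and C6-O3. C1-C4 rises to a double bond. C7-C1 and C4-C6 each drop to a single bond, and C2-O3 drops to a single bond. The product is a six-membered ring with one oxygen in it. The saddle point is the exo one, with difluoromethyl as the reference group.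

Where do the geometries come from? The saddle point and the minima on both sides were optimised at B3LYP-D3(BJ)/def2-SVP in gas phase. Every other level here is a single point on those geometries.

Two questions stay open: how high is the barrier, and how much does its value differ from level to level? Unless the sentence names something else, read every energy as electronic energy at B3LYP-D3(BJ)/def2-SVP in the gas phase and every barrier as measured from the separated molecules.

Start at the geometry's own level. The calculation arrives at a barrier that comes to 15.3 kcal/mol in electronic energy above the separated molecules at B3LYP-D3(BJ)/def2-SVP in the gas phase. For the two sides of the reaction, there is a reaction energy that comes to -31.5 kcal/mol in electronic energy between the separate, relaxed molecules of the two sides at B3LYP-D3(BJ)/def2-SVP in the gas phase.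

Now take the first of the single points. What barrier comes from it? The answer is a barrier that comes to 23.2 kcal/mol in electronic energy above the separated molecules at B3LYP/6-31G(d)//B3LYP-D3(BJ)/def2-SVP in the gas phase. And what separates the two sides? Here the computed value is a reaction energy that comes to -24.3 kcal/mol in electronic energy between the separate, relaxed molecules of the two sides at B3LYP/6-31G(d)//B3LYP-D3(BJ)/def2-SVP in the gas phase. How large is the shift of the barrier against the geometry's own level? Going from B3LYP-D3(BJ)/def2-SVP to B3LYP/6-31G(d)//B3LYP-D3(BJ)/def2-SVP, in electronic energy in the gas phase, raises the barrier, counted from the separated molecules, by 7.9 kcal/mol.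

One single point remains. What does it give for the barrier? The calculation yields a barrier that comes to 19.6 kcal/mol in electronic energy above the separated molecules at ωB97X-D/def2-SVP//B3LYP-D3(BJ)/def2-SVP in the gas phase. For the two sides, the same single points give a reaction energy that comes to -36.8 kcal/mol in electronic energy between the separate, relaxed molecules of the two sides at ωB97X-D/def2-SVP//B3LYP-D3(BJ)/def2-SVP in the gas phase. And the shift of the barrier? Going from B3LYP-D3(BJ)/def2-SVP to ωB97X-D/def2-SVP//B3LYP-D3(BJ)/def2-SVP, in electronic energy in the gas phase, raises the barrier, counted from the separated molecules, by 4.3 kcal/mol.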